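What happens to the bonds in the step `[H]/[N:7]=[CH:8]/[C:2](C)=[CH:6]\C.O[CH3:5]>>C[CH:6](/[C:2](C)=[CH:8]\[NH2:7])[CH2:5]O`? Sorted by what happens to the bonds, this step stands with steps that start from two molecules, from a public data set, recomputed at one level, in which likewise a carbon-carbon bond forms, a hydrogen-nitrogen bond forms, a carbon-hydrogen bond breaks, a carbon-carbon single bond becomes a double bond, a carbon-carbon double bond becomes a single bond and a carbon-nitrogen double bond becomes a single bond. Membership goes by the changing bonds and by which of them share an atom, not by what else the molecules bear; the largest member has 9 non-hydrogen atoms.

The bonds to be made are C6-C5 and N7-H5, and the bond to be broken is C5-H5. Three further bonds change in the same step: N7-C8 drops to a single bond, C2-C8 rises to a double bond and C6-C2 drops to a single bond. The first molecule is an imine with a carbon-carbon double bond attached to its carbon. N7 carries one hydrogen, C8 carries one hydrogen, C2 carries a methyl group, and C6 carries one hydrogen and a methyl group. The second molecule is methanol, in which C5 carries the hydroxyl group and three hydrogens, H5 among them. At the saddle point the six reacting atoms C5, H5, N7, C8, C2 and C6 form a ring. In the product, the new C6-C5 bond joins a carbon bearing two hydrogens and the hydroxyl group to C6, which bears its hydrogen and its methyl group. N7 is an amino group bearing the former H5, attached to C8 of the new C2-C8 double bond.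

One level throughout, B3LYP-D3(BJ)/def2-SVP, gas phase, geometries and harmonic frequencies included; in this class two molecules meet at the saddle point; each barrier is taken from the separated molecules. Zero-point energy is what a molecule's vibrations keep at absolute zero; a barrier takes in its change from starting point to saddle point. The electronic barrier of this step, 44.1 kcal/mol, becomes 42.7 kcal/mol with zero-point energy: the correction amounts to -1.4 kcal/mol. 48 steps counted for the class: a median correction of -1.2 kcal/mol, four in five between -2.0 kcal/mol and -0.3 kcal/mol; this step's correction lies inside that range. To estimate a further step of this class, take 1.2 kcal/mol off its electronic barrier and expect to be within 0.9 kcal/mol, as for at least four in five counted steps. Applied here the rule yields 42.9 kcal/mol, the calculation 42.7 kcal/mol; that leaves 0.2 kcal/mol, which is inside the margin. On the same geometries the more reliable ωB97M-V/def2-TZVP gives this step an electronic barrier of 54.0 kcal/mol.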